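What could the forecaster see, and what not? It had the drawn lactone `C[C@H:7]1[C:2](=O)[O:5][C@@H:4]1N`, the two products `N[CH:4]=[O:5]` and `C[CH:7]=[C:2]=O`, and the list of bonds that change. It saw no energy, no length and no bond order. The drawing shows a ring of four atoms: C7, C2, O5 and C4. C7 bears a methyl group, C4 an amino group, and C2 a carbonyl oxygen. C4-C7 breaks and C2-O5 breaks, and the ring falls into two fragments.

From this the forecaster reasoned that positive character on C4 would be steadied by the nitrogen lone pair and by O5. It reasoned that negative character on C7 would spread into the carbonyl group at C2. The forecaster concluded that C4-C7 should be much stretched at the transition state, while C2-O5 should be stretched only a little. The forecaster thought that opening the ring and the amino group would help the barrier, but it expected the cost of breaking two bonds to remain. With one bond stretched much and the other little, the forecaster judged that the transition state would be central.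

What has to be known before anything else? The geometry at the start and at the saddle point, where the reacting atoms form a ring of four atoms. The optimised reactant has C4-C7 at 1.54 Å at the reactant end of the path and C2-O5 at 1.36 Å. How long is the carbon-carbon bond at the saddle point? There the calculation finds C4-C7 at 2.32 Å at the transition state. On that length, the forecast of 2.20 Å for C4-C7 was 0.12 Å too short, which counts as a hit. And the acyl carbon-oxygen bond? The same structure has C2-O5 at 1.55 Å. The forecast of 1.85 Å for C2-O5 was 0.30 Å too long.

Lengths alone do not say how far a bond has come, and a second measure is needed. A word on terms: by bond order is meant the Wiberg bond order in the IAO basis, by charge the IAO charge, at B3LYP-D3(BJ)/def2-SVP. By that measure C4-C7 has made 68% of its change in bond order at the transition state, and C2-O5 has made 37% of its change in bond order. For the pair, the two breaking bonds have made 52% of their change in bond order on average. As to where the saddle point lies between the two ends: the blind forecast that the transition state would be central holds: the transition state is central.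

How high is the saddle point? That question needs a convention: the level is ωB97M-V/def2-TZVP//B3LYP-D3(BJ)/def2-SVP in the gas phase and the energies are given in electronic energy, unless something else is named; a barrier is counted from the minimum at the reactant end of the path. The climb then comes out as a barrier in electronic energy above the minimum at the reactant end of the path at ωB97M-V/def2-TZVP//B3LYP-D3(BJ)/def2-SVP in the gas phase that comes to 44.3 kcal/mol. For this height, the blind forecast of 36.0 kcal/mol for the barrier in electronic energy above the minimum at the reactant end of the path at ωB97M-V/def2-TZVP//B3LYP-D3(BJ)/def2-SVP in the gas phase was 8.3 kcal/mol too low.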